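Bonds made and broken, by label, in `C[O:7][CH2:3][C:9](N)(N)[CH2:1]O>>C[O:7][C:9](N)(N)[CH2:3][CH2:1]O`: C3-C1 and C9-O7 form, C9-C1 and C3-O7 break. A carbon-carbon bond forms, a carbon-oxygen bond forms, a carbon-carbon bond breaks and a carbon-oxygen bond breaks: this pattern the step shares with the other members of its class, steps that start from one molecule, all from two public data sets, all recomputed alike. The class takes in which changing bonds share an atom and leaves out all else in a structure; in size the members go up to 10 non-hydrogen atoms.

The reactant as drawn: an open chain, neutral, built round C9. C9 has four non-hydrogen neighbours, namely two amino groups, the methylene C3 and the methylene C1, and it carries no hydrogen. C3 bears O7, and O7 bears a methyl group, which makes that arm a methoxymethyl group. C1 bears a hydroxy group, which makes the other arm a hydroxymethyl group. O7 sits on C3, C1 sits on C9, and C3 is bonded to C9, so the four reacting atoms lie in one unbroken stretch of the chain: O7, C3, C9, C1. In the reactant C1 and C3 each carry two hydrogens and have no bond to each other, and O7 has no bond to C9. At the saddle point the reacting atoms form a ring of four atoms. Reactant and product are isomers. New in the product: C9 bears O7 beside its two amino groups and C3, which gives it one oxygen and two nitrogens; C3 bears C1 in place of O7, and stands as a methylene between C9 and C1.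

Both barriers are electronic energies in the gas phase, counted from the minimum at the reactant end of the path, on geometries from B3LYP-D3(BJ)/def2-SVP. This step's barrier is 87.6 kcal/mol at M06-2X/def2-TZVP and 86.3 kcal/mol at ωB97M-V/def2-TZVP: it moves by -1.3 kcal/mol. Eight of ten of the 95 steps of its class computed alike show a move between -2.8 kcal/mol and -0.1 kcal/mol, with a median of -1.0 kcal/mol: this step lies inside that span. A median move of -1.0 kcal/mol is less than the scatter around it: the allowance counts for more than the median; what carries over to a next step computed alike is the barrier at M06-2X/def2-TZVP plus the class's median, with an allowance of 1.8 kcal/mol, as an estimate of the barrier at ωB97M-V/def2-TZVP: the sum lay that near in eight of ten or more of the steps counted. Taken as it is, this step's barrier at M06-2X/def2-TZVP misses the one at ωB97M-V/def2-TZVP by 1.3 kcal/mol; once the median is added the distance is 0.3 kcal/mol (the sum: 86.6 kcal/mol): within the allowance. This step belongs to the 95 steps counted.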